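The forecaster thought of a price on seeing `c1(cc(C(O)=O)ccc1)/N=C1/S/C(=C\c2cc(Cl)[c:3]([cH:2][c:7]2OC)[O:10][CH2:1][CH:5]=[CH2:8])C(N1C)=O>>[C:3]1(=[O:10])C(=CC(/C=C2/C(=O)N(C)/C(S2)=N\c2cc(C(=O)O)ccc2)=[C:7]([C@@H:2]1[CH2:8][CH:5]=[CH2:1])OC)Cl`. What happens here is a Claisen rearrangement of an allyl aryl ether.

What can be read off the drawing? In the reactant, O10 stands on ring carbon C3 and carries the allyl chain C1, C5, C8. C2 bears a hydrogen and lies between C3 and C7, and C7 carries the methoxy group. Chlorine stands on the other carbon beside C3. Between the two sides, C1-O10 breaks and C8-C2 forms. O10-C3 rises to a double bond, C5-C1 becomes double, and C8-C5 drops to a single bond. In the product, C3 carries a carbonyl group, and C2 carries a hydrogen and the allyl chain.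

What would the price be? The forecaster reasoned that the product would give up the benzene ring and recover only part of that cost through the new carbonyl group. The barrier should therefore be high. The forecaster judged that the methoxy group next to C2 would help a little. The forecaster expected the chlorine beside C3 to ease the departure of the oxygen. The forecaster assumed that the benzylidene thiazolidinone unit would polarise the ether in a helpful sense. These effects should lower the barrier slightly.

And the transition state? The forecaster pictured it as dissociative, with the allyl fragment weakly held. The forecaster reasoned that the cost of losing the benzene ring would make it late for carbon-oxygen cleavage. The carbon-oxygen bond should be strongly stretched there. The new carbon-carbon bond should be long too, since bond breaking would outrun bond making.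

Before any number is trusted, where does it come from? A neural network potential named OrbMol v2 provided both energies and geometries. Counting starts at the minimum at the start of the path, in gas-phase electronic energy.

How large is the barrier? The computation gives a 35.2 kcal/mol barrier. The blind forecast of 35.0 kcal/mol for the barrier was 0.2 kcal/mol too low. The path started from one starting conformer.

What separates the two sides in energy? This step carries a reaction energy of 8.7 kcal/mol from start to end of the path.

How far has each bond changed at the saddle point? The Wiberg bond orders were taken from GFN2-xTB. The two ring bonds at C2 come to a bond order of 1.18 for C3-C2 at the transition state and a bond order of 1.23 for C2-C7. The allyl chain has a bond order of 1.45 for C8-C5 and a bond order of 1.49 for C5-C1. Around O10, the saddle point has a bond order of 1.47 for O10-C3.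

What of the bond that breaks? The reactant has C1-O10 measuring 1.44 Å at the reactant end. The saddle point has a bond order of 0.30 for C1-O10 at the saddle point and a C1-O10 distance of 2.08 Å at the transition state. The guess of 2.20 Å for C1-O10 turned out 0.12 Å too long.

And the bond that forms? The product has C8-C2 measuring 1.56 Å at the product end. The saddle point has a bond order of 0.35 for C8-C2 at the saddle point and a C8-C2 distance of 2.16 Å at the saddle point. The guess of 2.30 Å for C8-C2 ended up 0.14 Å too long. The potential approximates ωB97M-V/def2-TZVPD. To match DFT on like steps, the energy of the saddle point was lowered by three tenths of a kcal/mol.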